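Notes to self on a pair of hydroxyl shifts. Start from the drawings. The amino member is `N[C:4]([C:8](=[O:1])[OH:2])=[C:5](O)O>>N[C:4](=[C:8]=[O:1])[C:5](O)(O)[OH:2]` and the hydrogen member is `O[C:5](O)=[CH:4][C:8](=[O:1])[OH:2]>>O[C:5](O)([OH:2])[CH:4]=[C:8]=[O:1]`. In each reactant C4 carries the carboxyl carbon C8 on one side and C5 on the other, and C5 bears two hydroxyl groups. The hydroxyl oxygen O2 sits on C8. C8-O2 breaks and C5-O2 forms, and the reacting atoms C8, O2, C5 and C4 make a ring of four atoms at the transition state. C4 itself takes on and gives up no partner; it is the atom between the two carbons that do. The one thing varied is the group on C4: amino or hydrogen.

What would one expect from that alone? The forecaster reasoned that the nitrogen lone pair should stabilise the reactant through conjugation with the double bond at C4. It reasoned that the positive character left by the departing oxygen would sit on the end carbons, so a donor on the middle carbon should find nothing to help there. The forecaster judged that nitrogen on the ketene carbon of the product would be unwelcome, and that the transition state would already carry some of that character. The amino group was therefore expected to cost something.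

Convention for the energies: barriers are counted from the minimum at the reactant end of the path; unless something else is named they are given in electronic energy, in the gas phase, at ωB97M-V/def2-TZVP//B3LYP-D3(BJ)/def2-SVP. On which member: the blind forecast that the hydrogen member would have the lower barrier holds: the barrier in electronic energy above the minimum at the reactant end of the path at ωB97M-V/def2-TZVP//B3LYP-D3(BJ)/def2-SVP in the gas phase for the hydrogen member, 46.4 kcal/mol, is lower than that for the amino member, 54.6 kcal/mol. For the size of the effect the calculation gives that the barrier in electronic energy above the minimum at the reactant end of the path at ωB97M-V/def2-TZVP//B3LYP-D3(BJ)/def2-SVP in the gas phase of the amino member lies 8.2 kcal/mol above that of the hydrogen member. On that gap: the blind forecast of 3.0 kcal/mol for the gap by which the hydrogen member would lie below the other, both barriers taken in electronic energy above the minimum at the reactant end of the path at ωB97M-V/def2-TZVP//B3LYP-D3(BJ)/def2-SVP in the gas phase, came out 5.2 kcal/mol too small.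

Now the two transition states, bond by bond. For the bond that breaks, the calculation gives that O2-C8 at the transition state of the hydrogen member, 1.64 Å, and C8-O2 at the transition state of the amino member, 1.63 Å, are about the same. For the bond that forms, C5-O2 at the transition state of the hydrogen member, 1.90 Å, and that bond at the transition state of the amino member, 1.89 Å, are about the same. Before any word on progress: bond orders are Wiberg bond orders in the IAO basis, at B3LYP-D3(BJ)/def2-SVP. By that count, the mean share of their change in bond order that the two forming and breaking bonds have made at the transition state of the hydrogen member, 42%, and that at the transition state of the amino member, 42%, are about the same. On how evenly the bonds change, the synchronicity at the transition state of the hydrogen member, 0.95, and that at the transition state of the amino member, 0.95, are about the same. As for the place on the path, the transition state is central in both members. What remains is where each step ends, and here the calculation gives that the reaction energy in electronic energy between the minima at the two ends of the path at ωB97M-V/def2-TZVP//B3LYP-D3(BJ)/def2-SVP in the gas phase for the hydrogen member, 19.0 kcal/mol, is lower than that for the amino member, 29.9 kcal/mol.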